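Notes to self on this one, structures before anything else. The step as drawn: `c1ccc([N+:1](=[CH2:6])[O-:8])cc1.O=[N+]([O-])[CH:2]=[CH2:3]>>O=[N+]([O-])[C@@H:2]1[CH2:6][N:1](c2ccccc2)[O:8][CH2:3]1`. In the left-hand molecule a phenyl ring sits on N1, and N1 also carries O8 and a double bond to C6. C6 is a methylene end with nothing on it but its two hydrogens. N1 has the formal plus charge and O8 the formal minus charge. In the right-hand molecule a nitro group sits on C2, which keeps one hydrogen, and C2 is joined by a double bond to C3, the methylene end. So the substituted carbon of this partner is C2 and the unsubstituted one is C3.

The step drawn here, read from left to right, is a 1,3-dipolar cycloaddition of a nitrone to an alkene.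

On the right of the arrow, two bonds form: C6-C2 and O8-C3. They link the two molecules at both ends, so a ring closes, and walking round it gives C2, C6, N1, O8, C3 and back to C2: five ring atoms, three of them carbon, one nitrogen and one oxygen. C6-N1 drops to a single bond, and C2-C3 drops to a single bond. In the product as drawn the formal charges on N1 and O8 are gone, the phenyl ring is still on N1, the nitro group is still on C2, and C2 has become a stereocentre. The path taken up here is the exo one, with the nitro group as reference group.

Ground rules for everything below: what follows is electronic energy at B3LYP-D3(BJ)/def2-SVP in the gas phase, with each barrier counted from the complex of the two partners, wherever nothing else is named. For the bonds, by bond order is meant the Wiberg bond order in the IAO basis.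

Two pairs of atoms to watch: C6 with C2, and O8 with C3. For these pairs, once 26% of the stretch of the path in which the bonds change lies behind, the electronic energy at B3LYP-D3(BJ)/def2-SVP in the gas phase has come to 4.5 kcal/mol above the complex of the two partners; C6-C2 measures 2.52 Å (bond order 0.14), O8-C3 measures 2.17 Å (0.23).

Where does the transition state lie on the way? 46% of the stretch of the path in which the bonds change lies before the transition state.

How high does it stand? The calculation has a barrier of 6.5 kcal/mol at B3LYP-D3(BJ)/def2-SVP in the gas phase, in electronic energy, above the complex of the two partners. Beside it goes a barrier of 9.2 kcal/mol at ωB97M-V/def2-TZVP//B3LYP-D3(BJ)/def2-SVP in the gas phase, in electronic energy, above the complex of the two partners.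

How much of the change in bond order has happened by the transition state? At the transition state the two forming bonds stand, on average, at 35% of their change in bond order; under 40% counts as early and over 60% as late, so it is early; the per cent of the stretch measures something else, the place on the way.

The path runs in one stage.

Further on, for C6-C2 and O8-C3, once 99% of the stretch of the path in which the bonds change lies behind, the electronic energy at B3LYP-D3(BJ)/def2-SVP in the gas phase has come to 22.0 kcal/mol below the complex of the two partners; C6-C2 measures 1.67 Å (bond order 0.89), O8-C3 measures 1.50 Å (0.91). The point at 99% of that stretch is not the path's end: its energy stands 5.3 kcal/mol above the minimum at the product end of the path. The step has a -27.3 kcal/mol reaction energy at B3LYP-D3(BJ)/def2-SVP in the gas phase, in electronic energy, between the minima at the two ends of the path.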